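Let us look at what sits on the reacting atoms in `N#CC[N:7]=[N+:6]=[N-:8].C/[CH:4]=[CH:2]/C1CCC1>>C[C@@H:4]1[N:8]=[N:6][N:7](CC#N)[C@H:2]1C1CCC1`. The azide `N#CC[N:7]=[N+:6]=[N-:8]` carries a cyanomethyl group on N7, and the alkene `C/[CH:4]=[CH:2]/C1CCC1` has a cyclobutyl ring on C2 and a methyl group on C4. Two bonds must form, N7-C2 and N8-C4, and the product `C[C@@H:4]1[N:8]=[N:6][N:7](CC#N)[C@H:2]1C1CCC1` has a five-membered ring. Now we write the second azide, `COC[N:7]=[N+:6]=[N-:8]`, beside the first. The alkene stays as drawn, and the one change is the group on N7, an atom that gains a bond. In both azides a methylene joins N7 to the part that differs: a cyano group in one, a methoxy group in the other.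

The forecaster reasoned that the main frontier interaction would run from the filled orbital of the alkene to the empty orbital of the azide. It reasoned that the cyano group would pull density out of the azide unit and lower that empty orbital. The forecaster judged the methoxymethyl group much milder, and it expected a small effect on that orbital. The forecaster expected nearly the same distortion for both groups. It expected the cyanomethyl member to have the lower barrier, and it reasoned that the methylene next to N7 would limit the gap.

The setting, unless another is named: electronic energy, ωB97M-V/def2-TZVP//B3LYP-D3(BJ)/def2-SVP, the gas phase, with a barrier measured from the separated molecules. On the order of the two barriers, the blind forecast that the cyanomethyl member would have the lower barrier holds: the barrier in electronic energy above the separated molecules at ωB97M-V/def2-TZVP//B3LYP-D3(BJ)/def2-SVP in the gas phase for the cyanomethyl member, 17.7 kcal/mol, is lower than that for the methoxymethyl member, 19.9 kcal/mol. The blind forecast of 1.5 kcal/mol for the gap by which the cyanomethyl member would lie below the other, both barriers taken in electronic energy above the separated molecules at ωB97M-V/def2-TZVP//B3LYP-D3(BJ)/def2-SVP in the gas phase, came out 0.7 kcal/mol too small, which counts as a hit. Across the change on N7, the barrier in electronic energy above the separated molecules at ωB97M-V/def2-TZVP//B3LYP-D3(BJ)/def2-SVP in the gas phase of the methoxymethyl member lies 2.2 kcal/mol above that of the cyanomethyl member.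

We turn to the two transition states, where the reacting atoms form a ring of five atoms in each. Charges are IAO charges and bond orders are Wiberg bond orders in the IAO basis, at B3LYP-D3(BJ)/def2-SVP. Along the path, the transition state is early in both members. We take N7-C2 now, the new bond at the atom that carries the changed group, and set N8-C4 beside it. In the cyanomethyl member, N7-C2 at the transition state of the cyanomethyl member, 2.23 Å, is longer than N8-C4, 2.10 Å. In the methoxymethyl member, N8-C4 at the transition state of the methoxymethyl member, 2.12 Å, is shorter than N7-C2, 2.22 Å. Setting the two members side by side, the two members are about the same in the N7-C2 distance, the N8-C4 distance, the charge on N7, the charge on C2 and the charge on C4, all at the transition state. That leaves the far end of the azide, where the cyanomethyl member shows a charge of -0.16 e on N8 at the transition state of the cyanomethyl member and the methoxymethyl member shows a charge of -0.18 e on N8 at the transition state of the methoxymethyl member.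

We go on to where the step ends, and the reaction energy in electronic energy between the separate, relaxed molecules of the two sides at ωB97M-V/def2-TZVP//B3LYP-D3(BJ)/def2-SVP in the gas phase for the methoxymethyl member, -35.1 kcal/mol, is higher than that for the cyanomethyl member, -36.9 kcal/mol. Last on the board, the barrier in electronic energy above the separated molecules at B3LYP-D3(BJ)/def2-SVP in the gas phase for the methoxymethyl member, 12.3 kcal/mol, is higher than that for the cyanomethyl member, 10.9 kcal/mol.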